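`CC(C)C[C:7]1=[C:9](Cl)[C@@H:2]2CC[C@H:4]1[C:8]2=[O:6]`

C2-C8 and C4-C8 are the two bonds that have to break in `CC(C)C[C:7]1=[C:9](Cl)[C@@H:2]2CC[C@H:4]1[C:8]2=[O:6]>>CC(C)C[C:7]1=[CH:4]CC[CH:2]=[C:9]1Cl.[C-:8]#[O+:6]`. No new bond forms between atoms that were apart. Both breaks happen at C8, the carbonyl carbon that bridges C2 and C4. I look at what stays behind. C2-C9 rises to a double bond. C7-C4 rises to a double bond. C9-C7 drops to a single bond. C8 leaves with O6 as carbon monoxide, and C8-O6 rises to a triple bond as drawn. The organic product is a six-membered ring with two double bonds. As drawn, from left to right, this step is a cheletropic loss of carbon monoxide from a cyclic ketone to a diene.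

Now the neighbours. Chlorine sits on C9, next to C2. An isobutyl group sits on C7, next to C4. Two methylene carbons link C2 and C4 on the other side. The two ends of the carbonyl bridge have different neighbours. Does one bond then go ahead of the other? Do both break in a single event, or does an intermediate lie between? Where does the top of the path lie?

I start with the lengths. The reactant has C2-C8 at 1.55 Å at the reactant end of the path and C4-C8 at 1.55 Å. Next comes C2-C8 at 2.09 Å and C4-C8 at 2.11 Å at the transition state.

I need a measure of how far each bond has come. By bond order is meant the Wiberg bond order in the IAO basis, by charge the IAO charge, at B3LYP-D3(BJ)/def2-SVP. The two breaking bonds show a bond order of 0.40 for C2-C8 at the transition state and a bond order of 0.40 for C4-C8. C2-C8 has made 56% of its change in bond order, and C4-C8 has made 57% of its change in bond order. C4-C8 and C2-C8 are about equally far along at the transition state. Is that so along the whole path? Along the path C4-C8 and C2-C8 change together. The path runs in one stage. Where does this point lie between the two ends? The saddle point is central.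

What about the ring that stays? I check its three changing bonds and find a bond order of 1.36 for C2-C9 at the transition state, a bond order of 1.36 for C7-C4 and a bond order of 1.35 for C9-C7. The departing unit has a bond order of 2.23 for C8-O6. What happens to the charge on the leaving carbon? I read a charge of 0.40 e on C8 at the reactant end of the path, and next a charge of 0.19 e on C8 at the transition state.

Now the cost. Unless something else is named, an energy here is an electronic energy at ωB97M-V/def2-TZVP on geometries from B3LYP-D3(BJ)/def2-SVP in the gas phase and a barrier is counted from the reactant at its lowest located minimum. How high is the climb? The calculation gives a 38.8 kcal/mol barrier in electronic energy above the reactant at its lowest located minimum at ωB97M-V/def2-TZVP//B3LYP-D3(BJ)/def2-SVP in the gas phase. The last question is where the step ends. I land on a reaction energy that comes to 8.9 kcal/mol in electronic energy between the separate, relaxed molecules of the two sides at ωB97M-V/def2-TZVP//B3LYP-D3(BJ)/def2-SVP in the gas phase.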